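`CC(C)[C:9]#[N+:1][O-:4].CC[C:8](C)=[S:2]`

Take this reaction and begin with the bonds that have to be made, C9-S2 and O4-C8: `CC(C)[C:9]#[N+:1][O-:4].CC[C:8](C)=[S:2]>>CC[C@:8]1(C)[O:4][N:1]=[C:9](C(C)C)[S:2]1`. The step drawn here, read from left to right, is a 1,3-dipolar cycloaddition of a nitrile oxide to a thiocarbonyl group.

Now read the drawing with me, atom by atom. On the left of the arrow you have two molecules. In one, C9 carries an isopropyl group and is triply bonded to N1; N1 carries a formal positive charge and is joined to O4, which carries a formal negative charge. In the other, C8 carries a methyl group and an ethyl group and is doubly bonded to S2. Two bonds form, and you can see what they do to the skeleton: the product is a ring of five atoms, with S2 between C8 and C9 and with O4 between C8 and N1. No bond is drawn as broken: every pair of atoms bonded on the left stays bonded on the right. S2-C8 drops to a single bond, and the triple bond C9-N1 becomes a double bond. N1-O4 is drawn single on both sides of the arrow. The formal charges on N1 and O4 are gone on the right, and C8 now holds four different neighbours.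

You have the whole drawing now, so turn to the calculation. Before you walk along the path, take the conventions: what follows is electronic energy at B3LYP-D3(BJ)/def2-SVP in the gas phase, with each barrier counted from the complex of the two partners, wherever nothing else is named. Likewise, the bond orders are of Wiberg's kind, in the IAO basis and the charges are IAO charges.

Keep your eye on the pairs C9-S2 and O4-C8 as you go. At 2% of the stretch of the path in which the bonds change, the electronic energy at B3LYP-D3(BJ)/def2-SVP in the gas phase is 4.0 kcal/mol above the complex of the two partners, with C9-S2 at 2.90 Å (bond order 0.04), O4-C8 at 2.58 Å (0.06).

Where does the transition state lie? The transition state is reached at 36% of the stretch of the path in which the bonds change. How far have the bond changes come there? Judged by how far the bond changes have come at the transition state, 24% on average (under 40% early, over 60% late), the transition state is early; the per cent of the stretch says where it lies on the way, which is another measure. And how high is the climb to it? The calculation gives a barrier of 8.3 kcal/mol at B3LYP-D3(BJ)/def2-SVP in the gas phase, in electronic energy, above the complex of the two partners. Right beside it stands a barrier of 9.3 kcal/mol at ωB97M-V/def2-TZVP//B3LYP-D3(BJ)/def2-SVP in the gas phase, in electronic energy, above the complex of the two partners.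

Now come back to C9-S2 and O4-C8, the two new bonds, on the other side of the climb. At 99% of the stretch of the path in which the bonds change, the electronic energy at B3LYP-D3(BJ)/def2-SVP in the gas phase is 28.1 kcal/mol below the complex of the two partners, with C9-S2 at 1.86 Å (bond order 0.98), O4-C8 at 1.51 Å (0.88). The point at 99% of that stretch is not the path's end: its energy stands 4.2 kcal/mol above the minimum at the product end of the path. The step comes out with a -32.3 kcal/mol reaction energy at B3LYP-D3(BJ)/def2-SVP in the gas phase, in electronic energy, between the minima at the two ends of the path. For steps of this kind the more reliable ωB97M-V/def2-TZVP puts the reaction energy about 10 kcal/mol lower than B3LYP-D3(BJ)/def2-SVP does, which would make it about -42 kcal/mol for this step.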